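On seeing the structures, the forecaster thought of a methyl group being handed from one nitrogen to the other inside a small ring. The reactant is `CC/C(=N/C)N(C)C`, and the labelled step is `CC/[C:7](=[N:6]/[CH3:5])[N:1](C)C>>C[N:1](C)[CH3:5].CC[C:7]#[N:6]`. Read off the drawing, the methyl carbon C5 sits on the imine nitrogen N6, the dimethylamino nitrogen N1 sits on C7, and C7 is double-bonded to N6. In the products C5 is on N1, giving `C[N:1](C)[CH3:5]`, and C7 and N6 share the triple bond of `CC[C:7]#[N:6]`. Between the two drawings C5-N1 forms, N6-C5 breaks and C7-N1 breaks. The four reacting atoms make a ring of four at the transition state.

The forecaster reasoned that a methyl carbon handed over within so small a ring could not take up the linear, back-side arrangement that makes alkyl transfer easy. It reasoned further that the reactant would give up the sharing of the N1 lone pair with the carbon-nitrogen double bond. The forecaster judged that both points would push the barrier up, and it expected a value in the range of thermal pyrolyses. For the geometry, the forecaster pictured the methyl carbon sitting between the two nitrogens with both partial bonds long. It expected the forming bond to N1 to be a little longer than the breaking bond to N6, since it thought the bond to N6 would still be partly kept by the lone pair being released. The forecaster argued that bond making and bond breaking would be comparably advanced and that the reaction would not be strongly exothermic, so it expected a central transition state.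

Now to what the calculation gives for the geometry. The saddle point shows lengths of 2.08 Å for C5-N1 and 2.27 Å for N6-C5 and 1.50 Å for C7-N1 at the transition state. On the two bonds to the methyl carbon: N6-C5 at the transition state, 2.27 Å, is longer than C5-N1, 2.08 Å.

A word on what the next numbers mean: bond orders are Wiberg bond orders in the IAO basis and charges are IAO charges, at B3LYP-D3(BJ)/def2-SVP on the data set's geometries. The methyl carbon is tied to its two nitrogens by a bond order of 0.44 for C5-N1 at the transition state and a bond order of 0.44 for N6-C5. The bond between C7 and the amino nitrogen is a different matter, and the bond order of C7-N1 at the transition state, 0.85, is larger than that of N6-C5, 0.44. On how far each has come: N6-C5 has made 58% of its change in bond order at the transition state, and C7-N1 has made 15% of its change in bond order. For the bond that forms, C5-N1 has made 43% of its change in bond order. Over the set, the three forming and breaking bonds have made 39% of their change in bond order on average. The calculation also gives a bond order of 2.10 for C7-N6.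

Next the question of how high the saddle point lies. For the energies, barriers are counted from the reactant as the data set optimised it on its own; unless something else is named they are given in electronic energy, in the gas phase, at B3LYP-D3/TZVP. The energies are the RGD1 data set's own, at B3LYP-D3/TZVP; the set assigned the saddle point to this reaction with a trained classifier and reports no path followed from it at a DFT level; bond orders and charges are ours, at B3LYP-D3(BJ)/def2-SVP on the data set's geometries. The calculation gives a barrier in electronic energy at B3LYP-D3/TZVP in the gas phase (above the reactant as the data set optimised it on its own) that comes to 79.1 kcal/mol. The two sides are set against each other by a 1.9 kcal/mol reaction energy in electronic energy at B3LYP-D3/TZVP in the gas phase (between the molecules of the two sides, each as the data set optimised it on its own). For the back reaction the calculation gives a reverse barrier of 77.2 kcal/mol in electronic energy at B3LYP-D3/TZVP in the gas phase (above the separate products, each as the data set optimised it on its own).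

That leaves the forecast to be checked item by item. On the barrier: the blind forecast of 58.0 kcal/mol for the barrier in electronic energy at B3LYP-D3/TZVP in the gas phase (above the reactant as the data set optimised it on its own) was 21.1 kcal/mol too low. On the forming bond: the blind forecast of 2.05 Å for C5-N1 at the transition state was 0.03 Å too short, which counts as a hit. On the breaking bond to the methyl carbon: the forecast of 1.95 Å for N6-C5 was 0.32 Å too short. On the position of the saddle point: the blind forecast that the transition state would be central does not hold: the transition state is early.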